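Question: for the rearrangement `Oc1ccc([C:3]([CH2:9][CH2:5][CH:8]=[CH2:6])=[CH2:7])cc1>>Oc1ccc([C:3](=[CH2:9])[CH2:7][CH2:6][CH:8]=[CH2:5])cc1`, how high is the barrier at the level of the geometries, and what do the other levels give for it on those same geometries?

Answer. The bonds change in a ring of six atoms at the saddle point, made up of C3, C7, C6, C8, C5 and C9, and the calculation finds this ring in a chair shape. The changes can be read from the drawn structures. In the reactant `Oc1ccc([C:3]([CH2:9][CH2:5][CH:8]=[CH2:6])=[CH2:7])cc1`, C3 carries the hydroxyphenyl group and a double bond to the methylene end C7. A chain of two methylene groups, C9 and C5, links C3 to the vinyl group made of C8 and C6. C6-C7 forms between the two methylene ends. C5-C9 breaks in the middle of the chain. C6-C8 drops to a single bond, and so does C3-C7. C8-C5 rises to a double bond, and so does C9-C3. The product `Oc1ccc([C:3](=[CH2:9])[CH2:7][CH2:6][CH:8]=[CH2:5])cc1` has the same plain structure as the reactant, `C=CCCC(=C)c1ccc(O)cc1`; only the labels have changed places, so the step turns the molecule into itself.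

The saddle point and the minima on both sides were optimised at B3LYP-D3(BJ)/def2-SVP in the gas phase; every other level is a single point on those structures. How high is the climb to the chair? A convention comes before any energy: barriers are counted from the reactant at its lowest located minimum; unless something else is named they are given in electronic energy, in the gas phase, at B3LYP-D3(BJ)/def2-SVP. The search at the geometries' own level ends with a barrier of 30.3 kcal/mol in electronic energy above the reactant at its lowest located minimum at B3LYP-D3(BJ)/def2-SVP in the gas phase. For the two sides the same treatment yields a reaction energy in electronic energy between the separate, relaxed molecules of the two sides at B3LYP-D3(BJ)/def2-SVP in the gas phase that comes to 0.0 kcal/mol.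

What does each other level give, and how does it stand against the starting value? The levels are taken by name. The single point with the other basis set and the dispersion term kept returns a barrier of 29.7 kcal/mol in electronic energy above the reactant at its lowest located minimum at B3LYP-D3(BJ)/6-31G(d)//B3LYP-D3(BJ)/def2-SVP in the gas phase. As for the shift, in electronic energy in the gas phase, the change from B3LYP-D3(BJ)/def2-SVP to B3LYP-D3(BJ)/6-31G(d)//B3LYP-D3(BJ)/def2-SVP moves the barrier, counted from the reactant at its lowest located minimum, by 0.6 kcal/mol, which counts as about the same. Next stands a barrier of 30.9 kcal/mol in electronic energy above the reactant at its lowest located minimum at B3LYP/6-31G(d)//B3LYP-D3(BJ)/def2-SVP in the gas phase. Here in electronic energy in the gas phase, the change from B3LYP-D3(BJ)/def2-SVP to B3LYP/6-31G(d)//B3LYP-D3(BJ)/def2-SVP moves the barrier, counted from the reactant at its lowest located minimum, by 0.6 kcal/mol, which counts as about the same. The remaining level has a barrier of 34.4 kcal/mol in electronic energy above the reactant at its lowest located minimum at ωB97X-D/def2-SVP//B3LYP-D3(BJ)/def2-SVP in the gas phase. Against the starting value, in electronic energy in the gas phase, the change from B3LYP-D3(BJ)/def2-SVP to ωB97X-D/def2-SVP//B3LYP-D3(BJ)/def2-SVP raises the barrier, counted from the reactant at its lowest located minimum, by 4.1 kcal/mol.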